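In `C[C@H:4]1[CH:1]=[C:3](c2ccccc2)[CH2:9][S:8]1(=O)=O` a methyl group sits on C4 and a phenyl group on C3. The ring carbon C9 is a methylene, C1 carries one hydrogen and is double-bonded to C3, and S8 bears two oxygens and is joined to both C4 and C9. The step as drawn runs `C[C@H:4]1[CH:1]=[C:3](c2ccccc2)[CH2:9][S:8]1(=O)=O>>C/[CH:4]=[CH:1]\[C:3](c1ccccc1)=[CH2:9].O=[S:8]=O`. The step drawn here, read from left to right, is a cheletropic loss of sulfur dioxide from a 3-sulfolene to a diene. Read from the two sides of the arrow, C4-S8 breaks and C9-S8 breaks, while C4-C1 rises to a double bond, C3-C9 rises to a double bond and C1-C3 drops to a single bond.

The forecaster reasoned that two strong carbon-sulfur bonds would have to stretch before the gain in conjugation was felt. It expected the methyl group on C4 to make C4-S8 the more easily stretched bond. It expected the phenyl group on C3 to stabilise the transition state by conjugation with the forming C3-C9 double bond. The forecaster concluded that the barrier should lie a little below that of the unsubstituted parent sulfone. The forecaster expected C4-S8 to run ahead of C9-S8 because the secondary carbon C4 should support partial charge and radical character better than the methylene C9. It pictured both bonds breaking in the same transition state with no intermediate, and it expected a path of a single stage. The forecaster reasoned that both bonds would have to be well stretched before the diene conjugation developed, and it expected a transition state roughly midway.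

The level is B3LYP-D3(BJ)/def2-SVP in the gas phase and the energies are given in electronic energy, unless something else is named; a barrier is counted from the minimum at the reactant end of the path. Charges are IAO charges and bond orders are Wiberg bond orders in the IAO basis. The bonds to watch along the path are the two that join S8 to the carbon framework, C4-S8 and C9-S8. At 25% of the stretch of the path in which the bonds change the electronic energy at B3LYP-D3(BJ)/def2-SVP in the gas phase is 16.3 kcal/mol above the minimum at the reactant end of the path, with C4-S8 at 2.19 Å (bond order 0.51), C9-S8 at 1.92 Å (0.67).

Where does the transition state lie? The transition state lies at 54% of the stretch of the path in which the bonds change. The blind forecast that the transition state would be central holds: judged by how far the bond changes have come, the transition state is central. The climb to that saddle point amounts to a 23.6 kcal/mol barrier in electronic energy above the minimum at the reactant end of the path at B3LYP-D3(BJ)/def2-SVP in the gas phase. Beside it stands a 38.0 kcal/mol barrier in electronic energy above the minimum at the reactant end of the path at ωB97M-V/def2-TZVP//B3LYP-D3(BJ)/def2-SVP in the gas phase. For the height of the path, the blind forecast of 31.0 kcal/mol for the barrier in electronic energy above the minimum at the reactant end of the path at B3LYP-D3(BJ)/def2-SVP in the gas phase lies 7.4 kcal/mol over the calculated value.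

Do the two carbon-sulfur bonds change together or one after the other? C4-S8 is half changed at 41% of the stretch of the path in which the bonds change, and C9-S8 is half changed at 57% of that stretch. C4-S8 is further along than C9-S8 at the transition state. On the sequence, the blind forecast that C4-S8 would change before C9-S8 along the path has the numbers leaning in its favour: they put C4-S8 ahead, though not by enough on every measure for a firm call. The forecast that the path would run in one stage holds: along the path the bonds change in one stage.

Past the saddle point, C4-S8 and C9-S8 are again the bonds to read. At 98% of the stretch of the path in which the bonds change the electronic energy at B3LYP-D3(BJ)/def2-SVP in the gas phase is 12.3 kcal/mol above the minimum at the reactant end of the path, with C4-S8 at 2.95 Å (bond order 0.03), C9-S8 at 2.68 Å (0.10). The point at 98% of that stretch is not the path's end: its energy stands 7.7 kcal/mol above the minimum at the product end of the path. The calculation gives a reaction energy of 4.6 kcal/mol in electronic energy between the minima at the two ends of the path at B3LYP-D3(BJ)/def2-SVP in the gas phase. B3LYP-D3(BJ)/def2-SVP puts this step's reaction energy too low: on the same geometries ωB97M-V/def2-TZVP gives +16.6 kcal/mol.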